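Problem. Consider the step `[O:1]=[C:7]1[O:5][C@H:3]2[CH2:8][C@@H:6]12>>[O+:1]#[C-:7].[O:5]=[CH:3][CH:6]=[CH2:8]`, in which a bicyclic lactone gives carbon monoxide and an unsaturated aldehyde. Barriers are counted from the reactant as the data set optimised it; unless something else is named they are given in electronic energy, in the gas phase, at ωB97X-D3/def2-TZVP. The energies at ωB97X-D3/def2-TZVP are those of the data set of Grambow, Pattanaik and Green; the set checked that the motion of the imaginary mode fits the bonds that change and reports no path followed down from the saddle point; bond orders, charges and any energy named at B3LYP-D3(BJ)/def2-SVP are ours, on the data set's geometries. How high is the barrier, and which of C3-C8 and C7-C6 is further along at the transition state?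

Solution. What has to be known before any number is asked for? The bookkeeping of bonds. The reactant `[O:1]=[C:7]1[O:5][C@H:3]2[CH2:8][C@@H:6]12` holds a four-membered ring of C7, O5, C3 and C6, and a three-membered ring of C3, C8 and C6; the two rings share the bond between C3 and C6. In the products, C7 keeps O1 alone. So C7-C6 breaks and C7-O5 breaks. The aldehyde chain runs O5, C3, C6, C8, so C3-C8 breaks as well, while O5-C3 rises to a double bond, C8-C6 rises to a double bond and C7-O1 rises to a triple bond. The reacting atoms form a ring of five atoms at the transition state.

Three bonds break in one step. Have they stretched alike at the saddle point? The reactant has C7-C6 at 1.50 Å in the reactant as the data set optimised it, C3-C8 at 1.47 Å and C7-O5 at 1.38 Å. The calculation then gives C7-C6 at 1.60 Å and C3-C8 at 2.11 Å and C7-O5 at 1.92 Å at the transition state.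

Do distances say enough, or is a measure of bonding needed? For that measure, the charges are IAO charges and the bond orders are of Wiberg's kind, in the IAO basis, at B3LYP-D3(BJ)/def2-SVP on the data set's geometries. On how far each bond has come: C7-C6 has made 14% of its change in bond order at the transition state, and C3-C8 has made 62% of its change in bond order. For the third bond, C7-O5 has made 59% of its change in bond order. The question of the problem is thereby answered: C3-C8 is further along than C7-C6 at the transition state. And the two bonds that carbon monoxide gives up, how do they compare? Here at the transition state, C7-O5 is further along than C7-C6.

Where does the negative charge sit while C3-C8 is stretched? The calculation gives a charge of -0.26 e on C8 in the reactant as the data set optimised it, and then a charge of -0.44 e on C8 at the transition state.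

Where does the saddle point stand between the two sides? The calculation says that on average the three breaking bonds stand at 45% of their change in bond order, and the transition state is central.

Now the height. The calculation gives a barrier of 65.0 kcal/mol in electronic energy at ωB97X-D3/def2-TZVP in the gas phase (above the reactant as the data set optimised it). What does the step return once the products are made? The calculation gives a reaction energy of -2.4 kcal/mol in electronic energy at ωB97X-D3/def2-TZVP in the gas phase (between the two sides as the data set optimised them). And the way back? It shows a reverse barrier of 67.5 kcal/mol in electronic energy at ωB97X-D3/def2-TZVP in the gas phase (above the products as the data set optimised them together, as one complex).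

The answer: a barrier of 65.0 kcal/mol in electronic energy at ωB97X-D3/def2-TZVP in the gas phase (above the reactant as the data set optimised it); C3-C8 further along than C7-C6 at the transition state.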